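Take `C[C:9]#[N+:1][CH2-:4].[CH2:7]=[O:2]>>C[C:9]1=[N:1][CH2:4][O:2][CH2:7]1`: which bonds have to be made, and which broken? Two bonds form, C9-C7 and C4-O2, and none breaks outright. As drawn, from left to right, this step is a 1,3-dipolar cycloaddition of a nitrile ylide to a carbonyl group. What do you have on the left? `[CH2-:4][N+:1]#[C:9]C` is the nitrile ylide: C9 has a triple bond to N1, N1 bears the formal plus charge, and C4, bonded to N1, bears the formal minus charge. Its partner `[CH2:7]=[O:2]` is formaldehyde, with C7 doubly bonded to O2. And on the right? `C[C:9]1=[N:1][CH2:4][O:2][CH2:7]1` is one neutral molecule, a five-membered ring of C9, N1, C4, O2 and C7. C7-O2 drops to a single bond, and the triple bond between carbon and nitrogen appears as a double bond. What sits at the reacting atoms? C9 carries a methyl group, while C4 and C7 carry two hydrogens each. Reaction energies are differences between the separate, relaxed molecules of the two sides; the two levels differ in how the energy is computed, not in the structures: the geometries are those of B3LYP-D3(BJ)/def2-SVP; the comparison is of electronic energies in the gas phase. This step's reaction energy reads -57.6 kcal/mol at B3LYP/def2-SVP and -61.4 kcal/mol at B3LYP-D3(BJ)/def2-SVP; that is a shift of -3.8 kcal/mol. Among the 51 steps counted for this class, shifts run from -8.4 kcal/mol to -4.8 kcal/mol in eight cases of ten, with a median of -7.0 kcal/mol; among those counted, this step lies over that span. As to a further step of the class, the estimate of the reaction energy at B3LYP-D3(BJ)/def2-SVP is the value at B3LYP/def2-SVP less 7.0 kcal/mol, give or take 2.2 kcal/mol, as far as that span reaches from the median; that margin is on the change of level alone. Worked on this step, -57.6 kcal/mol less 7.0 kcal/mol makes -64.6 kcal/mol, where B3LYP-D3(BJ)/def2-SVP gives -61.4 kcal/mol, a gap of 3.2 kcal/mol, outside the margin.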